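A nitro group and a methyl group sit on the same alkene carbon, and a benzene ring with a cyano group sits on the azide: `N#Cc1cccc([N:5]=[N+:7]=[N-:8])c1.C[C:2]([N+](=O)[O-])=[CH2:1]>>C[C@:2]1([N+](=O)[O-])[N:5](c2cccc(C#N)c2)[N:7]=[N:8][CH2:1]1`. As drawn, from left to right, this step is a 1,3-dipolar cycloaddition of an azide to an alkene.

The azide is a chain of three nitrogens. N5 is the inner end and carries the benzene ring; N7 in the middle has a formal plus charge; N8 at the outer end has a formal minus charge and carries nothing else. On the benzene ring, the cyano group stands meta to the azide. The alkene has two different ends. C2 holds the methyl group and the nitrogen of the nitro group, and it has no hydrogen. C1 is a bare methylene end with two hydrogens and no other substituent. The nitro group keeps its own formal charges, plus on nitrogen and minus on one oxygen, on both sides of the arrow. The cyano group and the methyl group take part in no bond change as drawn.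

Two bonds form: N5-C2 joins the nitrogen that carries the benzene ring to the substituted alkene carbon, and N8-C1 joins the outer nitrogen to the methylene end. The azide's N5-N7 double bond drops to a single bond, and the alkene's C2-C1 double bond drops to a single bond. The formal charges on N7 and N8 are gone as drawn.

What is new in the product is a five-membered ring of three nitrogens and two carbons. C2 now bears the methyl group, the nitro group, N5 and C1, and it is drawn as a stereocentre with one set configuration.

Counted from the separated molecules: electronic energies, gas phase, geometries from B3LYP-D3(BJ)/def2-SVP throughout. From B3LYP/def2-SVP to B3LYP-D3(BJ)/def2-SVP this step's barrier goes from 19.7 kcal/mol to 11.0 kcal/mol: by -8.7 kcal/mol. In its class, 443 steps computed alike, the same change comes to -7.8 kcal/mol in the median and to between -9.4 kcal/mol and -6.3 kcal/mol in eight of ten: this step lies inside that span. The barrier at B3LYP/def2-SVP with the class's median added came within 1.6 kcal/mol of the barrier at B3LYP-D3(BJ)/def2-SVP in eight of ten or more of these steps: allow for as much on a next step of the class. This step's own sum, 11.9 kcal/mol, misses its barrier at B3LYP-D3(BJ)/def2-SVP by 0.9 kcal/mol: within the allowance.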